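On seeing `CCC/[N:6]=[CH:1]/[C:8](CC)=[N+:7]=[N-:3]>>CCC[n:6]1[cH:1][c:8](CC)[n:7][n:3]1`, the forecaster thought of an open chain about to close on its own end. The chain as drawn runs from the propyl group on N6 through the imine carbon C1 to C8, which carries the ethyl group and the diazo group with its inner nitrogen N7 and its terminal nitrogen N3. N6 and N3 stand at the two ends of this five-atom run, and N6-N3 forms, so a five-membered ring closes. In the drawn product, C1-C8 rises to a double bond, and N6-C1 and C8-N7 each drop to a single bond. The step drawn here, read from left to right, is a ring closure of an alpha-diazoimine to a 1,2,3-triazole.

The forecaster reasoned that the lone pair of N6 would reach over to N3. It reasoned that the five atoms would carry six mobile electrons between them and that the closure would run as one concerted event. The forecaster argued that the aromatic ring of the product would make the step strongly downhill. The propyl group on N6 should make that nitrogen a slightly better nucleophile, and the ethyl group on C8 should help slightly as well. The forecaster judged conformation to be the main cost. The chain would have to direct the lone pair of N6 at N3, and the lowest reactant minimum would likely have the imine and diazo parts arranged the other way. The forecaster concluded that a price for this rotation would be folded into the barrier. It expected an early transition state because the product would be aromatic and the step very exergonic. N6-N3 should still be long at the saddle, to judge by other six-electron ring closures and by a finished nitrogen-nitrogen bond.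

The calculation now takes over. Energies are given in free energy (harmonic, 1 M) at ωB97M-V/def2-TZVP//B3LYP-D3(BJ)/def2-SVP in the gas phase and a barrier is counted from the reactant at its lowest located minimum, unless something else is named. The path has a single stage. The climb to the saddle point comes out as a barrier of 10.4 kcal/mol in free energy (harmonic, 1 M) above the reactant at its lowest located minimum at ωB97M-V/def2-TZVP//B3LYP-D3(BJ)/def2-SVP in the gas phase. The blind forecast of 14.0 kcal/mol for the barrier in free energy (harmonic, 1 M) above the reactant at its lowest located minimum at ωB97M-V/def2-TZVP//B3LYP-D3(BJ)/def2-SVP in the gas phase proved 3.6 kcal/mol too high. Beyond the saddle point the path ends in the triazole, with a reaction energy of -25.6 kcal/mol in free energy (harmonic, 1 M) between the reactant and the product, each at its lowest located minimum at ωB97M-V/def2-TZVP//B3LYP-D3(BJ)/def2-SVP in the gas phase.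

The saddle point itself has a single imaginary frequency of 190i cm-1. The optimised structure there has an N6-N3 distance of 2.30 Å at the transition state. The forecast of 2.10 Å for N6-N3 proved 0.20 Å too short. The closed ring has an N6-N3 distance of 1.34 Å at the product end of the path.

The charges are IAO charges and the bond orders are of Wiberg's kind, in the IAO basis, at B3LYP-D3(BJ)/def2-SVP. The atoms of the new bond begin as N6 with a charge of -0.31 e at the reactant end of the path and N3 with a charge of -0.10 e. The transition state has N6 with a charge of -0.28 e at the transition state and N3 with a charge of -0.06 e. The new bond stands at a bond order of 0.30 for N6-N3. N6-N3 has made 20% of its change in bond order. In the rest of the chain the same structure has a bond order of 1.18 for C1-C8, a bond order of 1.73 for N6-C1 and a bond order of 2.20 for N7-N3. The blind forecast that the transition state would be early holds: the transition state is early.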